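The forecaster thought of one thing at once on seeing the structures: a five-membered ring that carries two adjacent carbonyl groups. The reaction as drawn is `COC(=O)C[C:8]1=[C:7](C#N)[C:2](=[O:10])[C:1](=[O:5])[O:4]1>>COC(=O)C[C:8]([C:7](C#N)=[C:2]=[O:10])=[O:4].[C-:1]#[O+:5]`. As drawn, from left to right, this step is a loss of carbon monoxide from a furan-2,3-dione to an alpha-oxoketene.

Take the drawing atom by atom. The ring runs O4, C1, C2, C7, C8 and back to O4. C1 carries O5 and C2 carries O10, and these are the two carbonyl groups. C7 bears the cyano group, and C8 bears a methylene linked to the ester group. On the product side C1 and O5 stand apart as carbon monoxide, so O4-C1 and C1-C2 both break. C1-O5 rises to a triple bond, C2-C7 rises to a double bond, C7-C8 drops to a single bond and O4-C8 rises to a double bond, which leaves C2 and O10 as the ketene carbonyl and C8 and O4 as a ketone.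

Three things cannot be read off this drawing: how high the climb is, how long the two breaking bonds are at the saddle point, and where along the path that saddle point stands.

The forecaster reasoned that the cyano group on C7 and the new ketone at C8 should spread out the developing ketene pi system and ease the climb. It argued that two sigma bonds to C1 would have to loosen before much of that gain could be felt, and that this loosening should be what the barrier pays for. The forecaster judged C1-C2 to be weak already in the reactant, as a bond between two carbonyl carbons. It expected that bond to stretch much further at the saddle point, with its cleavage starting to build the ketene on C2. It thought O4-C1 should keep some ester-like character until late and lengthen only modestly. The forecaster pictured one bond well on and the other just beginning. It concluded from this and from a large driving force that the transition state would be central.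

Before any height can mean anything, the convention has to be fixed: unless something else is named, an energy here is an electronic energy at ωB97M-V/def2-TZVP on geometries from B3LYP-D3(BJ)/def2-SVP in the gas phase and a barrier is counted from the minimum at the reactant end of the path. Is there one climb or several? The path has a single stage, and the saddle point carries a single imaginary frequency of 162i cm-1.

How high is that climb? The calculation gives a 24.3 kcal/mol barrier at ωB97M-V/def2-TZVP//B3LYP-D3(BJ)/def2-SVP in the gas phase, in electronic energy, above the minimum at the reactant end of the path. The blind forecast of 29.0 kcal/mol for the barrier in electronic energy above the minimum at the reactant end of the path at ωB97M-V/def2-TZVP//B3LYP-D3(BJ)/def2-SVP in the gas phase was 4.7 kcal/mol too high. And the balance of the whole step? Next comes a 10.0 kcal/mol reaction energy at ωB97M-V/def2-TZVP//B3LYP-D3(BJ)/def2-SVP in the gas phase, in electronic energy, between the minima at the two ends of the path. The forecaster's guess of a large driving force does not hold in electronic energy at this level: between these minima the step is uphill.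

Now the geometry, bond by bond. How far has the ring opened at O4? The path opens with O4-C1 measuring 1.40 Å at the reactant end of the path and reaches O4-C1 measuring 2.18 Å at the transition state. The forecast of 1.75 Å for O4-C1 was 0.43 Å too short. What of the other breaking bond? Here the path opens with C1-C2 measuring 1.55 Å at the reactant end of the path and reaches C1-C2 measuring 2.13 Å at the transition state. On this distance, the forecast of 2.05 Å for C1-C2 was 0.08 Å too short, which counts as a hit. Which bond carries the motion across the saddle point? Of the stretching of the two breaking bonds in the imaginary mode, C1-C2 makes up 67%.

Lengths alone leave open how much of each bond is gone, and that needs a second measure: by bond order is meant the Wiberg bond order in the IAO basis, by charge the IAO charge, at B3LYP-D3(BJ)/def2-SVP. The bond order of C1-C2 at the transition state, 0.32, is larger than that of O4-C1, 0.18. The neighbouring bonds show O4-C8 with a bond order of 1.70 at the transition state, C2-C7 with a bond order of 1.37 and C7-C8 with a bond order of 1.09. The departing carbon monoxide has C1-O5 with a bond order of 2.44. What does the leaving carbon carry? The calculation has 0.47 e on C1 at the reactant end of the path and then 0.27 e on C1 at the transition state.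

How far has each breaking bond come along its own change? O4-C1 has made 81% of its change in bond order, and C1-C2 has made 64% of its change in bond order. On average the two breaking bonds stand at 73% of their change in bond order. As to the place of the saddle point along the path, the blind forecast that the transition state would be central does not hold: this is a late transition state.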